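Two bonds have to be made in `O=C(C(F)(F)F)[C:6]#[N+:5][S-:7].C1COC([C:9]#[N:4])O1>>O=C(C(F)(F)F)[c:6]1[n:5][s:7][c:9](C2OCCO2)[n:4]1`, C6-N4 and S7-C9, and the triple bonds C6-N5 and N4-C9 have to give way to ring bonds. As drawn, from left to right, this step is a 1,3-dipolar cycloaddition of a nitrile sulfide to a nitrile. The nitrile sulfide offers a chain of three reacting atoms: C6, N5 and S7. C6 is triply bonded to N5, and N5, with a formal positive charge, is singly bonded to S7, which carries a formal negative charge and stands at the end of the chain. Beyond the chain, C6 bears one substituent, the carbonyl carbon of a ketone whose other side is a trifluoromethyl group. The nitrile offers two reacting atoms, C9 and N4, joined by a triple bond. N4 is the terminal atom and bears nothing further. C9 is attached to a ring carbon of a five-membered cyclic acetal: that carbon carries one hydrogen and stands between the two ring oxygens, and two methylene carbons complete the ring. The pairing as drawn joins the carbon end of the nitrile sulfide to the nitrogen of the nitrile, and its sulfur end to the nitrile carbon. The new ring has five members, C6, N5, S7, C9 and N4, and the formal charges are gone from the drawing. In it S7 bears N5 and C9, C6 bears N4, N5 and the ketone carbonyl, and C9 bears N4, S7 and the acetal ring. Gas phase, electronic energies, barriers from the separated molecules; the geometries come from B3LYP-D3(BJ)/def2-SVP. At B3LYP-D3(BJ)/def2-SVP this step's barrier is 2.3 kcal/mol, at B3LYP-D3(BJ)/def2-TZVP 5.8 kcal/mol: a move by +3.5 kcal/mol. Over 30 steps of the class, computed alike, that change has a median of +3.0 kcal/mol; its middle eight tenths run from +2.1 kcal/mol to +3.5 kcal/mol: this step lies at the upper edge of that span. A next step of this class computed alike: its barrier at B3LYP-D3(BJ)/def2-SVP plus the class's median, give or take 0.9 kcal/mol, is what to expect at B3LYP-D3(BJ)/def2-TZVP: it held in eight of ten or more of these steps. This step's own sum, 5.3 kcal/mol, misses its barrier at B3LYP-D3(BJ)/def2-TZVP by 0.5 kcal/mol: within the allowance; taken as it is, the barrier at B3LYP-D3(BJ)/def2-SVP misses that at B3LYP-D3(BJ)/def2-TZVP by 3.5 kcal/mol; this step is itself among the 30 steps counted.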